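`C[C:3]1(C)[O:9][CH:4]=[C:7]1C(F)F>>C[C:3](C)=[C:7](C(F)F)[CH:4]=[O:9]`

`CCC(=O)[C:7]1=[CH:4][O:9][C:3]1(C)C>>CCC(=O)[C:7]([CH:4]=[O:9])=[C:3](C)C`

Each of the two reactions drawn here, read from left to right, is a four-electron ring opening of a 2H-oxete.

The single change between the two structures is the group on C7: the difluoromethyl member carries a difluoromethyl group there, the propanoyl member a propanoyl group, and nothing else differs. Each reactant is a four-membered ring of one oxygen and three carbons, with one double bond in it. Going round the ring, C3 carries two methyl groups and is joined to O9, O9 to C4, C4 to C7, and C7 back to C3. C4 bears one hydrogen, and C4-C7 is the ring double bond. In both reactions O9-C3 breaks, which opens the ring. O9-C4 rises to a double bond, C7-C3 rises to a double bond, and C4-C7 drops to a single bond. The changed group sits on C7, right next to C3, one end of the breaking bond. C7 itself is an end of both C7-C3 and C4-C7. Each product is an open chain: C4 and O9 are now an aldehyde on C7, and C7 is double-bonded to C3, which still holds its two methyl groups. In the propanoyl member's product, the ketone of the propanoyl group stands on C7 beside that aldehyde.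

No structure is optimised anew in the solvent model: the geometries are the gas-phase ones; the two barriers have one kind of zero: the reactant at its lowest located minimum; the kind of energy and the level stay the same throughout: electronic energy, at B3LYP-D3(BJ)/def2-SVP; two barriers that lie 1.0 kcal/mol or less apart count as too close to call.

The difluoromethyl member's barrier stands at 22.8 kcal/mol and the propanoyl member's at 19.7 kcal/mol in the gas phase; the propanoyl member's is the lower by 3.1 kcal/mol.

In a conductor-like polarizable continuum model of toluene the barrier is 21.7 kcal/mol for the difluoromethyl member and 18.7 kcal/mol for the propanoyl member; the propanoyl member's is the lower by 3.0 kcal/mol.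

Going from the gas phase to the conductor-like model of toluene, the barrier of the difluoromethyl member moves by -1.1 kcal/mol, that of the propanoyl member by -1.0 kcal/mol; the propanoyl member's barrier less the difluoromethyl member's makes a gap of -3.1 kcal/mol before the change and of -3.0 kcal/mol after, a move of 0.1 kcal/mol.

Across 368 counted pairs of 264 reactions in this class, 1.0 kcal/mol is the median size of a barrier's move and 0.2 kcal/mol that of a gap's; eight of ten gaps move by 0.5 kcal/mol or less; counted over the 296 pairs whose gap is called in the gas phase: the same order in the conductor-like model of toluene in 289, the other order in none, too close to call in 7; this pair is one of those counted.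

Where a further pair of the class comes in, carry the gap over from the gas phase to the conductor-like model of toluene unchanged and allow 0.5 kcal/mol, which covers eight cases of ten; the barriers themselves move at least twice as far: 1.0 kcal/mol in the median against 0.2 kcal/mol; how true the continuum model is lies outside these numbers.

This pair's gap moves by 0.1 kcal/mol, within the 0.5 kcal/mol that eight of ten keep; and the order stands: the lower barrier is the propanoyl member's in the gas phase and in the conductor-like model of toluene.

How often such an estimate holds was counted on some computed cases of the class; for further cases it may hold less often.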